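Two carbon-nitrogen bonds are at stake in this step, one being made and one being lost: which of them changes first along the path? Start from the step as drawn: `C[Si](C)(C)O/[CH:9]=[CH:1]/[CH2:2][N:3]=[N+:8]=[N-:6]>>C[Si](C)(C)O[C@@H:9]([CH:1]=[CH2:2])[N:6]=[N+:8]=[N-:3]`. As drawn, from left to right, this step is a [3,3]-sigmatropic shift of an allylic azide (Winstein rearrangement).

Read the labels with me. What sits where? On the left, the three nitrogens hang from C2 through N3, and C2 is a methylene carbon joined to C1. C1 is double-bonded to C9, and C9 carries one hydrogen and the oxygen of the trimethylsilyloxy group. On the right, the same nitrogen chain hangs from C9, now through N6, and C9 has four different groups on it. What has to happen? N6-C9 forms and N3-C2 breaks. C2-C1 rises to a double bond and C1-C9 drops to a single bond. N8 stays in the middle of the chain, drawn double to N3 and to N6 on both sides.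

Does the new bond begin while the old one still holds, and how far has each come at the saddle point? The old bond starts with N3-C2 measuring 1.49 Å at the reactant end of the path, and the new one ends with N6-C9 measuring 1.50 Å at the product end of the path. The optimised structure between them has lengths of 2.21 Å for N6-C9 and 2.28 Å for N3-C2 at the transition state.

To judge progress, by bond order is meant the Wiberg bond order in the IAO basis, by charge the IAO charge, at B3LYP-D3(BJ)/def2-SVP. N6-C9 has covered 30% of the way to its product bond order at the transition state, and N3-C2 has covered 73% of the way to its product bond order. The two forming and breaking bonds have made 52% of their change in bond order on average, and the transition state is central. Between the carbons you find a C2-C1 bond order of 1.58 at the transition state and a C1-C9 bond order of 1.32.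

How does charge shift across the new bond? The calculation places a charge of -0.20 e on N6 at the reactant end of the path and a charge of -0.37 e on N6 at the transition state. It also places a charge of 0.09 e on C9 at the reactant end of the path and a charge of 0.19 e on C9 at the transition state.

Now the opening question. As for the sequence, along the path N3-C2 changes before N6-C9. The path runs in one stage.

How high is the climb? The level is M06-2X/def2-TZVP//B3LYP-D3(BJ)/def2-SVP in the gas phase and the energies are given in electronic energy, unless something else is named; a barrier is counted from the reactant at its lowest located minimum. The step has to pass a barrier in electronic energy above the reactant at its lowest located minimum at M06-2X/def2-TZVP//B3LYP-D3(BJ)/def2-SVP in the gas phase that comes to 25.6 kcal/mol. What of a surrounding medium? Going from the gas phase to the SMD (solvation model based on density) continuum model of acetonitrile at B3LYP-D3(BJ)/def2-SVP, in electronic energy, lowers the barrier, counted from the reactant at its lowest located minimum, by 3.4 kcal/mol. And where does the step end? The step closes with a reaction energy of 0.6 kcal/mol in electronic energy between the separate, relaxed molecules of the two sides at M06-2X/def2-TZVP//B3LYP-D3(BJ)/def2-SVP in the gas phase.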